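Which bonds have to be made and broken in `COC(=O)[N-:4][N+:2](C)=[CH2:3].COCC[C:1]#[CH:8]>>COCC[C:1]1=[CH:8][CH2:3][N:2](C)[N:4]1C(=O)OC`, and what do two kinds of calculation say about the barrier of this step?

Two bonds have to be made, C3-C8 and N4-C1, and none is broken outright. As drawn, from left to right, this step is a 1,3-dipolar cycloaddition of an azomethine imine to an alkyne. The azomethine imine is `COC(=O)[N-:4][N+:2](C)=[CH2:3]`: C3 is a methylene end, doubly bonded to N2, which carries the formal positive charge and a methyl group. N2 is also bonded to N4, which carries the formal negative charge and a methoxycarbonyl group. The alkyne is `COCC[C:1]#[CH:8]`, with its triple bond at the end of the chain: C8 bears a hydrogen, and C1 bears a methoxyethyl chain. C3-N2 drops to a single bond, and the triple bond C8-C1 drops to a double bond. The product `COCC[C:1]1=[CH:8][CH2:3][N:2](C)[N:4]1C(=O)OC` holds a new five-membered ring of C1, C8, C3, N2 and N4, in which C3 is a methylene group bonded to C8 and C1 bears both N4 and the chain.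

Electronic energies in the gas phase, barriers from the separated molecules; both levels on geometries from B3LYP-D3(BJ)/def2-SVP. 2.1 kcal/mol at B3LYP-D3(BJ)/def2-SVP, 7.2 kcal/mol at B3LYP-D3(BJ)/def2-TZVP: this step's barrier moves by +5.1 kcal/mol between the two. Computed alike, 392 steps of its class show a median move of +4.2 kcal/mol; eight of ten moves range from +3.2 kcal/mol to +5.2 kcal/mol: this step lies inside that span. For a next step computed alike, put the B3LYP-D3(BJ)/def2-TZVP barrier at the B3LYP-D3(BJ)/def2-SVP barrier plus the class's median, allowance 1.0 kcal/mol: it held in eight of ten or more of these steps. Left as they are, this step's two barriers are 5.1 kcal/mol apart; the sum comes to 6.3 kcal/mol with the median, 0.9 kcal/mol away: within the allowance. This step belongs to the 392 steps counted.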